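I start from what is drawn. The acetoxy member is `CC(=O)O[C@H:9]([CH2:5][CH:2]=[CH2:8])[CH:4]=[CH2:6]`, the cyclopropyl member is `C1CC1[C@H:9]([CH2:5][CH:2]=[CH2:8])[CH:4]=[CH2:6]`. Both carry two vinyl ends joined through C5 and C9. The group that varies sits on C9 itself. C9 is an atom of the bond that goes: C5-C9 breaks. At the other end, C8-C6 forms. In the drawn products C9 has become an alkene carbon, and the varied group now sits on a double bond. The six reacting atoms make a ring of six at the transition state, a boat in both members. I write the acetoxy case out once: `CC(=O)O[C@H:9]([CH2:5][CH:2]=[CH2:8])[CH:4]=[CH2:6]>>CC(=O)O/[CH:9]=[CH:4]/[CH2:6][CH2:8][CH:2]=[CH2:5]`.

Now the guess from structure alone. The forecaster reasoned that C9 would carry some radical and some positive character at the saddle point. It reasoned that the bent ring bonds of the cyclopropyl group should overlap with the p orbital developing on C9, and that this group should also weaken the adjacent bond in the reactant. The forecaster thought the oxygen lone pair of the acetoxy group would be partly tied up with the ester carbonyl, and that its inductive pull should work against positive character at C9. The forecaster expected the cyclopropyl member to have the lower barrier.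

I fix the convention: energies are given in electronic energy at ωB97M-V/def2-TZVP//B3LYP-D3(BJ)/def2-SVP in the gas phase, unless something else is named, and a barrier is counted from the reactant at its lowest located minimum. On which member: the blind forecast that the cyclopropyl member would have the lower barrier holds: the barrier in electronic energy above the reactant at its lowest located minimum at ωB97M-V/def2-TZVP//B3LYP-D3(BJ)/def2-SVP in the gas phase for the acetoxy member, 47.8 kcal/mol, is higher than that for the cyclopropyl member, 46.3 kcal/mol. The blind forecast of 2.0 kcal/mol for the gap by which the cyclopropyl member would lie below the other, both barriers taken in electronic energy above the reactant at its lowest located minimum at ωB97M-V/def2-TZVP//B3LYP-D3(BJ)/def2-SVP in the gas phase, came out 0.5 kcal/mol too large, which counts as a hit. From one member to the other, the barrier in electronic energy above the reactant at its lowest located minimum at ωB97M-V/def2-TZVP//B3LYP-D3(BJ)/def2-SVP in the gas phase of the cyclopropyl member lies 1.5 kcal/mol below that of the acetoxy member.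

Next I look at the saddle points. For that, bond orders are Wiberg bond orders in the IAO basis, at B3LYP-D3(BJ)/def2-SVP. I ask about the bond at C9, and at the transition state of the acetoxy member, C5-C9 is further along than C8-C6. In the other member, at the transition state of the cyclopropyl member, C8-C6 is less advanced than C5-C9. In the optimised structure, C8-C6 at the transition state of the acetoxy member, 2.27 Å, is longer than C5-C9, 2.23 Å. Side by side, the two members are about the same in the C8-C6 distance, the C5-C9 distance, the mean share of their change in bond order that the two forming and breaking bonds have made and the synchronicity, all at the transition state. As to position on the path, the transition state is central in both members. Then where the step ends: the reaction energy in electronic energy between the separate, relaxed molecules of the two sides at ωB97M-V/def2-TZVP//B3LYP-D3(BJ)/def2-SVP in the gas phase for the acetoxy member, 0.7 kcal/mol, is higher than that for the cyclopropyl member, -1.7 kcal/mol. I finish with the geometry's own level, where the barrier in electronic energy above the reactant at its lowest located minimum at B3LYP-D3(BJ)/def2-SVP in the gas phase for the acetoxy member, 39.5 kcal/mol, is higher than that for the cyclopropyl member, 38.0 kcal/mol.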